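`CO[C:8]1=[CH:1][CH:7]=[CH:9]C1.CCC[CH:2]=[O:5]`

Let us start with what sits where. C8 carries the methoxy group, and a ring methylene ties it to C9, so the four diene carbons C8, C1, C7 and C9 all stand in a five-membered ring. On the other partner, C2 carries a propyl chain and a hydrogen and is double-bonded to O5. On the board the step is `CO[C:8]1=[CH:1][CH:7]=[CH:9]C1.CCC[CH:2]=[O:5]>>CCC[C@H:2]1[C@:8]2(OC)C[C@@H:9]([CH:7]=[CH:1]2)[O:5]1`.

The step drawn here, read from left to right, is a hetero-Diels-Alder reaction of a diene with a heterodienophile.

C8-C2 forms and C9-O5 forms. The reacting atoms form a ring of six at the transition state, on the endo path.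

From the structures one would expect the five-membered ring to hold the diene ready for reaction. The methoxy group on C8 should raise the reactivity of the diene. The forecaster judged the carbonyl a weak partner for it. The forecaster reasoned that C8 would not be the end where the methoxy group would concentrate negative charge most strongly. For the reaction energy, the forecaster argued that trading two pi bonds for two sigma bonds would pay. A strong carbonyl pi bond and the bridged skeleton should eat into that gain. The forecaster concluded that the step would still release energy.

Time to write energies beside the structures: energies are given in electronic energy at ωB97M-V/def2-TZVP//B3LYP-D3(BJ)/def2-SVP in the gas phase and a barrier is counted from the separated molecules, unless something else is named. The calculation gives a 24.7 kcal/mol barrier above the separated molecules, in electronic energy at ωB97M-V/def2-TZVP//B3LYP-D3(BJ)/def2-SVP in the gas phase. On the height of this saddle point, the blind forecast of 27.0 kcal/mol for the barrier in electronic energy above the separated molecules at ωB97M-V/def2-TZVP//B3LYP-D3(BJ)/def2-SVP in the gas phase turned out 2.3 kcal/mol too high.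

Now we go through the kinds of energy for that one saddle point. Zero-point energy comes first, with a 26.6 kcal/mol barrier above the separated molecules, in electronic energy with zero-point energy at ωB97M-V/def2-TZVP//B3LYP-D3(BJ)/def2-SVP in the gas phase. By the enthalpy of activation we mean the difference in enthalpy between the saddle point and the starting molecules. On that footing we write a 25.8 kcal/mol barrier above the separated molecules, in enthalpy at ωB97M-V/def2-TZVP//B3LYP-D3(BJ)/def2-SVP in the gas phase. The free energy comes next, with a 39.9 kcal/mol barrier above the separated molecules, in free energy (harmonic, 1 atm) at ωB97M-V/def2-TZVP//B3LYP-D3(BJ)/def2-SVP in the gas phase. Now the low modes get a treatment of their own, and the board carries a 40.4 kcal/mol barrier above the separated molecules, in free energy (low modes after Grimme, 1 atm) at ωB97M-V/def2-TZVP//B3LYP-D3(BJ)/def2-SVP in the gas phase. Moving the standard state puts beside it a 38.5 kcal/mol barrier above the separated molecules, in free energy (low modes after Grimme, 1 M) at ωB97M-V/def2-TZVP//B3LYP-D3(BJ)/def2-SVP in the gas phase.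

Next we keep the structures and vary the method. On the geometries optimised at B3LYP-D3(BJ)/def2-SVP, the saddle point's and those of the minima on both sides, the barrier in electronic energy above the separated molecules in the gas phase comes to 21.5 kcal/mol at B3LYP-D3(BJ)/def2-SVP, 18.8 kcal/mol at PBE0-D3(BJ)/def2-SVP, 24.2 kcal/mol at ωB97X-D/def2-SVP, 27.0 kcal/mol at ωB97X-D/def2-TZVP and 24.7 kcal/mol at ωB97M-V/def2-TZVP.

Last comes the medium. Going from the gas phase to the SMD (solvation model based on density) continuum model of acetonitrile at B3LYP-D3(BJ)/def2-SVP, in electronic energy, raises the barrier, counted from the separated molecules, by 1.6 kcal/mol. Then we turn to toluene: going from the gas phase to the SMD (solvation model based on density) continuum model of toluene at B3LYP-D3(BJ)/def2-SVP, in electronic energy, raises the barrier, counted from the separated molecules, by 1.5 kcal/mol.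

Where does the step lead? The path closes with a reaction energy of -3.4 kcal/mol between the minima at the two ends of the path, in electronic energy at ωB97M-V/def2-TZVP//B3LYP-D3(BJ)/def2-SVP in the gas phase. The blind forecast of -12.0 kcal/mol for the reaction energy in electronic energy between the separate, relaxed molecules of the two sides at ωB97M-V/def2-TZVP//B3LYP-D3(BJ)/def2-SVP in the gas phase turned out 4.2 kcal/mol too low.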